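I look at the drawing: `c1ccc([C:9]2=[CH:6][CH:7]=[CH:8]CC2)cc1.N#C[C:4]#[CH:5]>>N#C[C:4]1=[CH:5][C@@:9]2(c3ccccc3)CC[C@@H:8]1[CH:7]=[CH:6]2`. The forecaster thought of the ring straight away: it should hold C9, C6, C7 and C8 in the reactive arrangement at no conformational cost.

The step drawn here, read from left to right, is a Diels-Alder reaction with an alkyne as the dienophile. Partner A is `[CH:7]1=[CH:8]CC[C:9](c2ccccc2)=[CH:6]1`, which bears C6, C7, C8 and C9, and partner B is `[CH:5]#[C:4]C#N`, which bears C4 and C5.

I read the structures myself and commit to what they show. The ring of partner A has six carbons. C9 carries the phenyl ring. C8 carries one hydrogen and sits next to a ring methylene. C4 carries the cyano group. C5 carries one hydrogen. Two bonds must form: C8-C4 and C9-C5. On the right of the arrow, C7-C6 rises to a double bond. C8-C7 drops to a single bond, and so does C6-C9. C4-C5 is drawn triple on the left and double on the right. C9 ends up with four carbon neighbours. That is all the drawing tells me, so I go back to the forecaster.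

The forecaster reasoned that the cyano group would lower the empty orbital of partner B. It judged that this and the ready diene would both ease the climb. It reasoned that C9 would still exact a price on becoming a quaternary carbon. On the two new bonds, the forecaster expected a clear inequality. C8 should meet C4 with no burden, being an unsubstituted end of the diene. The forecaster mistook C4 for the electrophilic end, which in this alkyne is the terminal carbon C5, and so reasoned that C4 should couple readily with C8. The forecaster expected C8-C4 to be the shorter forming bond. The phenyl ring on C9 should hinder the approach of C5, and that carbon should resist pyramidalizing. The forecaster expected C9-C5 to be the longer one. It concluded that both distances would stay long relative to a single bond and that the transition state would be early.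

Now I turn to the calculation. Energies are given in electronic energy at B3LYP-D3(BJ)/def2-SVP in the gas phase and a barrier is counted from the separated molecules, unless something else is named.

Height comes first. The step has a barrier that comes to 14.4 kcal/mol in electronic energy above the separated molecules at B3LYP-D3(BJ)/def2-SVP in the gas phase. The blind forecast of 21.0 kcal/mol for the barrier in electronic energy above the separated molecules at B3LYP-D3(BJ)/def2-SVP in the gas phase was 6.6 kcal/mol too high.

What does bending the two molecules cost? The electronic distortion energy of partner B at B3LYP-D3(BJ)/def2-SVP in the gas phase, 12.8 kcal/mol, is smaller than that of partner A, 19.2 kcal/mol. The partners also feel an electronic interaction energy of -17.5 kcal/mol between the two distorted partners at the transition state at B3LYP-D3(BJ)/def2-SVP in the gas phase. The step as a whole carries a -49.2 kcal/mol reaction energy in electronic energy between the separate, relaxed molecules of the two sides at B3LYP-D3(BJ)/def2-SVP in the gas phase.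

Next I ask what the path looks like. The path runs in one stage. The saddle point has a single imaginary frequency of 456i cm-1. The reacting atoms form a ring of six atoms there.

I go to the new bonds one at a time. The optimised structure has C8-C4 at 2.36 Å at the transition state. The forecast of 2.15 Å for C8-C4 was 0.21 Å too short. Then I take the other new bond, and the calculation has C9-C5 at 2.18 Å. The forecast of 2.45 Å for C9-C5 was 0.27 Å too long. For scale, the product has C8-C4 at 1.53 Å at the product end of the path and C9-C5 at 1.52 Å.

Lengths alone leave me short of the whole picture, so I add electron counts between atoms. Bond orders are Wiberg bond orders in the IAO basis and charges are IAO charges. The saddle point carries C8-C4 with a bond order of 0.24 at the transition state and C9-C5 with a bond order of 0.34. Around the ring of partner A I read C7-C6 with a bond order of 1.36, C8-C7 with a bond order of 1.52 and C6-C9 with a bond order of 1.41. On partner B I read C4-C5 with a bond order of 2.35.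

How far along is the step at that point? C8-C4 has covered 25% of the way to its product bond order. C9-C5 has covered 34% of the way to its product bond order. The pair has a synchronicity of 0.85 at the transition state. The two forming bonds have made 30% of their change in bond order on average at the transition state. The blind forecast that the transition state would be early holds: the saddle point is early.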